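One starting structure, `Clc1ccc([C:8](=[CH2:4])/[CH:7]=[CH:11]\[CH:5]=[CH:1]/[CH3:10])cc1`, offers a hydrogen two places to go. Its carbon chain runs C10, C1, C5, C11, C7, C8, C4: a methyl carbon at one end, three alternating double bonds along the chain, and a methylene carbon at the other end, on C8, the carbon that also bears the chlorophenyl ring. In both paths H10 leaves C10, and H10-C10 breaks. The paths differ in the carbon that receives H10.

The one-seven hydrogen shift to EZ-alkenes, `Clc1ccc([C:8](=[CH2:4])/[CH:7]=[CH:11]\[CH:5]=[CH:1]/[CH3:10])cc1>>Clc1ccc(/[C:8]([CH3:4])=[CH:7]/[CH:11]=[CH:5]\[CH:1]=[CH2:10])cc1`, carries H10 to the other end of the chain, and H10-C4 is the new bond. C10-C1, C5-C11 and C7-C8 each rise to a double bond, while C1-C5, C11-C7 and C8-C4 each drop to a single bond. All three double bonds shift by one position, and C4 ends as a methyl group on C8.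

The one-five hydrogen shift to Z-alkene, `C=C(c1ccc(Cl)cc1)/[CH:7]=[CH:11]\[CH:5]=[CH:1]/[CH3:10]>>C=C(c1ccc(Cl)cc1)[CH2:7]/[CH:11]=[CH:5]\[CH:1]=[CH2:10]`, carries H10 from C10 to C7, and H10-C7 is the new bond. C10-C1 and C5-C11 rise to a double bond, while C1-C5 and C11-C7 drop to a single bond. C8 and C4 keep their double bond, and C7 ends as a methylene carbon between C11 and C8.

Two paths, then, share one bond that breaks and differ in the bond that forms. How far has each new bond come at its transition state? Does the breaking bond keep pace with it? How high is each barrier, and where does each product side lie?

For the progress of the bonds, charges are IAO charges and bond orders are Wiberg bond orders in the IAO basis, at B3LYP-D3(BJ)/def2-SVP. Take the one-seven shift. H10-C4 has made 48% of its change in bond order at the transition state of the one-seven hydrogen shift to EZ-alkenes path. How does the departing side compare with that? At the transition state of the one-seven hydrogen shift to EZ-alkenes path, H10-C10 and H10-C4 are about equally far along.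

Now the one-five shift, with its new bond to C7. H10-C7 has made 48% of its change in bond order at the transition state of the one-five hydrogen shift to Z-alkene path. The same question applies to its departing side. At the transition state of the one-five hydrogen shift to Z-alkene path, H10-C10 and H10-C7 are about equally far along.

On where each saddle point stands between its two sides, the transition state is central in both paths. Looking at the carbon that H10 leaves, the two paths are about the same in the share of its change in bond order that H10-C10 has made and the charge on C10, all at the transition state.

The heights of the two saddle points come next. Energies are given in electronic energy at ωB97M-V/def2-TZVP//B3LYP-D3(BJ)/def2-SVP in the gas phase, unless something else is named, and a barrier is counted from the reactant at its lowest located minimum. Set side by side, going from the one-five hydrogen shift to Z-alkene path to the one-seven hydrogen shift to EZ-alkenes path lowers the barrier in electronic energy above the reactant at its lowest located minimum at ωB97M-V/def2-TZVP//B3LYP-D3(BJ)/def2-SVP in the gas phase by 14.4 kcal/mol, from 39.9 kcal/mol to 25.5 kcal/mol. On the fork, the one-seven hydrogen shift to EZ-alkenes path is favoured over the one-five hydrogen shift to Z-alkene path, of the paths computed.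

What sets the two saddle points apart? H10 is the atom in transit in both paths, and its charge is the place to look. The charge on H10 at the transition state of the one-five hydrogen shift to Z-alkene path, 0.13 e, is more negative than that at the transition state of the one-seven hydrogen shift to EZ-alkenes path, 0.16 e. The receiving carbon is another atom in each path: the one-seven shift has a charge of -0.33 e on C4 at the transition state of the one-seven hydrogen shift to EZ-alkenes path, and the one-five shift has a charge of -0.21 e on C7 at the transition state of the one-five hydrogen shift to Z-alkene path.

And the two product sides? In one, the three double bonds still alternate along the chain; in the other, the methylene carbon C7 separates the C4 double bond from the remaining two. The reaction energy in electronic energy between the separate, relaxed molecules of the two sides at ωB97M-V/def2-TZVP//B3LYP-D3(BJ)/def2-SVP in the gas phase on the one-five hydrogen shift to Z-alkene path, 2.4 kcal/mol, is higher than that on the one-seven hydrogen shift to EZ-alkenes path, -2.3 kcal/mol.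

A further pair of barriers remains, from the level of the geometries. The barrier in electronic energy above the reactant at its lowest located minimum at B3LYP-D3(BJ)/def2-SVP in the gas phase on the one-seven hydrogen shift to EZ-alkenes path, 18.7 kcal/mol, is lower than that on the one-five hydrogen shift to Z-alkene path, 37.8 kcal/mol.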